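`FC(F)(F)[C:5]#[N+:1][O-:7].CC[C:3](C)=[S:2]>>CC[C@:3]1(C)[O:7][N:1]=[C:5](C(F)(F)F)[S:2]1`

`FC(F)(F)[C:5]#[N+:1][O-:7].C[C:3](C1CC1)=[S:2]>>C[C@@:3]1(C2CC2)[O:7][N:1]=[C:5](C(F)(F)F)[S:2]1`

The two reactions shown share their class: either one, taken from left to right as drawn, is a 1,3-dipolar cycloaddition of a nitrile oxide to a thiocarbonyl group.

The single change between the two structures is the group on C3: an ethyl group in the ethyl member, and in the cyclopropyl member a three-membered carbon ring joined to C3 through one of its carbons. On the left-hand side of each reaction stand two separate molecules. One is the nitrile oxide, in which C5 bears a trifluoromethyl group and is triply bonded to N1, while N1 carries a positive formal charge and its neighbour O7 a negative one. The other is a thioketone, in which C3 is doubly bonded to S2 and also bears a methyl group. The right-hand side is one molecule without formal charges, built on a five-membered ring. Around that ring run S2, C3, O7, N1 and C5. Two bonds are new there: C5-S2 and O7-C3. No pair of atoms bonded on the left is parted: S2-C3 drops to a single bond, and C5-N1, triple on the left, is a double bond on the right. The changed group sits directly on C3 on both sides, on an atom whose bonds change: the thiocarbonyl carbon on the left, a ring carbon bonded to O7 and S2 on the right.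

For both members the reaction energy is taken between the separate, relaxed molecules of the two sides, right-hand side less left-hand side; neither the kind of energy nor the medium changes: each number is an electronic reaction energy in the gas phase; the same structures, those optimised at B3LYP-D3(BJ)/def2-SVP, are used at both levels; which member has the lower, that is the more negative, reaction energy is said only for differences above 1.0 kcal/mol.

The ethyl member has a reaction energy of -46.1 kcal/mol at B3LYP-D3(BJ)/def2-SVP, the cyclopropyl member one of -41.3 kcal/mol; the two differ by 4.8 kcal/mol, with the ethyl member the lower.

Taken at B3LYP-D3(BJ)/def2-TZVP, the reaction energy is -43.1 kcal/mol in the ethyl member's case and -38.4 kcal/mol in the cyclopropyl member's, so that the ethyl member lies 4.7 kcal/mol lower.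

On paper, the cyclopropyl member's reaction forwards and the ethyl member's backwards add up to an exchange, whose energy is the cyclopropyl member's reaction energy less the ethyl member's.

Putting B3LYP-D3(BJ)/def2-TZVP in place of B3LYP-D3(BJ)/def2-SVP shifts the ethyl member's reaction energy by +3.0 kcal/mol and the cyclopropyl member's by +2.9 kcal/mol; that takes the difference from +4.8 kcal/mol to +4.7 kcal/mol: a change of 0.1 kcal/mol.

For 83 pairs from 59 reactions of the class, by size, reaction energies shift by 2.0 kcal/mol in the median and differences change by 0.5 kcal/mol; eight in ten differences change by no more than 0.8 kcal/mol; 55 pairs can be ranked at B3LYP-D3(BJ)/def2-SVP, and at B3LYP-D3(BJ)/def2-TZVP the ranking is unchanged in 50, reversed in none and lost, as too close, in 5; this pair is part of that count.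

Looking ahead to the next pair of this class, estimate the difference at B3LYP-D3(BJ)/def2-TZVP by the one at B3LYP-D3(BJ)/def2-SVP; eight times out of ten the two lie within 0.8 kcal/mol; the ranking is kept in 50 of 55 ranked pairs; the 0.5 kcal/mol of a difference compares with 2.0 kcal/mol for a reaction energy on its own: at least double; the counts compare one setting with the other and give no verdict on either level.

This pair: a change of 0.1 kcal/mol in the difference, within the 0.8 kcal/mol that covers eight pairs in ten; and the ethyl member keeps the lower reaction energy from B3LYP-D3(BJ)/def2-SVP to B3LYP-D3(BJ)/def2-TZVP.

How often such an estimate holds was counted on some computed cases of the class; for further cases it may hold less often.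

The reaction energies are better taken from ωB97M-V/def2-TZVP, which on the same geometries gives -53.6 kcal/mol for the ethyl member and -49.5 kcal/mol for the cyclopropyl member.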